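`C=[C:3]1O[C:1](O)=[C:2](N)[N:7]1C`

A hydroxyl group on C1, an amino group on C2, a methyl group on N7 and an exocyclic methylene group on C3 stand at the reacting atoms of the step `C=[C:3]1O[C:1](O)=[C:2](N)[N:7]1C>>C=[C:3]1O[C@:1]1(O)/[C:2](N)=[N:7]/C`. The class of this step gathers steps that start from one molecule, drawn from two public data sets and recomputed at one level, in each of which, as here, a carbon-carbon bond forms, a carbon-nitrogen bond breaks, a carbon-nitrogen single bond becomes a double bond and a carbon-carbon double bond becomes a single bond. In the steps of one class the same bonds change and the same ones share an atom; the members have at most 10 non-hydrogen atoms. The reactant is a five-membered ring, read round as C1, C2, N7, C3 and an oxygen atom that closes back to C1, with a double bond between C1 and C2. C1 carries two oxygen atoms and C2 two nitrogen atoms, while C3 holds one of each. In the step, C1-C3 forms across the ring, between two carbon atoms that the ring oxygen already links. N7-C3 breaks. N7-C2 rises to a double bond, and C1-C2 drops to a single bond. At the saddle point C1, C2, N7 and C3 form a ring of four atoms. The product `C=[C:3]1O[C@:1]1(O)/[C:2](N)=[N:7]/C` holds a new three-membered ring of C1, C3 and the oxygen atom. C3 now bears C1 in place of N7, and C1, a stereocentre as drawn, bears the hydroxyl group and C2 outside that ring. C2 carries the amino group and a double bond to N7, which bears the methyl group. One level throughout, B3LYP-D3(BJ)/def2-SVP, gas phase, geometries and harmonic frequencies included; in this class one molecule passes through the saddle point; each barrier is taken from the minimum at the reactant end of the path. A barrier with zero-point energy is the electronic barrier plus the change in the energy that vibrations retain at absolute zero. This step's barrier is 72.2 kcal/mol in electronic energy and 69.4 kcal/mol with zero-point energy: a correction of -2.8 kcal/mol. 194 steps of the class are counted: their median correction is -2.3 kcal/mol, and four of five run from -3.1 kcal/mol to -1.6 kcal/mol; this step's correction lies inside that range. A margin of 0.8 kcal/mol around the electronic barrier less 2.3 kcal/mol took in at least four in five of these steps: keep it for a further step. For this step the median correction gives 69.9 kcal/mol, the computed barrier 69.4 kcal/mol: a gap of 0.5 kcal/mol, inside the margin.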